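What can actually be read off the drawings before anything is computed? In `[CH:8]#[N+:4][CH2-:9]` N4 stands between two carbons and bears the formal positive charge. On one side of it, C9 is a methylene end with the formal negative charge. On the other side, C8 carries one hydrogen and is drawn triple-bonded to N4. In `C[C:5]#[C:3]c1cccc([N+](=O)[O-])c1` the triple bond runs from C3 to C5. C3 bears the benzene ring, whose nitro group stands meta to that link, and C5 bears a methyl group. Each molecule has two unlike ends, so the first thing to ask is which end meets which.

Two pairings are possible. Path 2 joins C8 to C3 and C9 to C5: `[CH:8]#[N+:4][CH2-:9].C[C:5]#[C:3]c1cccc([N+](=O)[O-])c1>>C[C:5]1=[C:3](c2cccc([N+](=O)[O-])c2)[CH:8]=[N:4][CH2:9]1`. Path 1 joins C8 to C5 and C9 to C3: `[CH:8]#[N+:4][CH2-:9].C[C:5]#[C:3]c1cccc([N+](=O)[O-])c1>>C[C:5]1=[C:3](c2cccc([N+](=O)[O-])c2)[CH2:9][N:4]=[CH:8]1`. Each path forms two bonds and closes a five-membered ring, `C[C:5]1=[C:3](c2cccc([N+](=O)[O-])c2)[CH:8]=[N:4][CH2:9]1` on path 2 and `C[C:5]1=[C:3](c2cccc([N+](=O)[O-])c2)[CH2:9][N:4]=[CH:8]1` on path 1. On both paths, C3-C5 and N4-C8 are each drawn triple on one side of the arrow and double on the other. What differs in the products is the ring neighbour of C3: C8 on path 2, C9 on path 1.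

What would one guess from the structures alone? The forecaster reasoned, probably mistakenly, that C9 was the stronger donor end and C8 the poorer one; in this nitrile ylide the stronger donor end is usually taken to be C8. It reasoned that a nucleophile would prefer to bond to C5, because negative character would then sit on C3 and spread into the ring toward the nitro group, though it was mistaken about that group, which from the meta position pulls inductively but cannot take up the charge by resonance. From its premises, the forecaster judged that the best match would be C9 with C5 and C8 with C3. The forecaster expected that path 2 would have the lower barrier, and it thought that the two transition states would lie close together.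

The setting, unless another is named: electronic energy, ωB97M-V/def2-TZVP//B3LYP-D3(BJ)/def2-SVP, the gas phase; a barrier is measured from the separated molecules. As to direction, the blind forecast that path 2 would have the lower barrier does not hold: the barrier in electronic energy above the separated molecules at ωB97M-V/def2-TZVP//B3LYP-D3(BJ)/def2-SVP in the gas phase on path 1, 9.7 kcal/mol, is lower than that on path 2, 10.9 kcal/mol. The blind forecast of 2.0 kcal/mol for the gap by which path 2 would lie below the other, both barriers taken in electronic energy above the separated molecules at ωB97M-V/def2-TZVP//B3LYP-D3(BJ)/def2-SVP in the gas phase, came out 3.2 kcal/mol too large.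

What do the two transition states look like, and how far have the new bonds come? Bond orders can speak to the second part, once they are defined. Bond orders are Wiberg bond orders in the IAO basis, at B3LYP-D3(BJ)/def2-SVP.

Start with path 2, where the new bonds are C8-C3 and C9-C5. C9-C5 at the transition state of path 2, 2.38 Å, is shorter than C8-C3, 2.51 Å. In terms of bond order, C8-C3 stands at 17% of its change in bond order at the transition state of path 2, and C9-C5 stands at 23% of its change in bond order.

Now path 1, with C8-C5 and C9-C3 as the new bonds. C8-C5 at the transition state of path 1, 2.32 Å, is shorter than C9-C3, 2.56 Å. In terms of bond order, C8-C5 stands at 23% of its change in bond order at the transition state of path 1, and C9-C3 stands at 17% of its change in bond order.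

Do these figures place the transition states nearer the reactants or nearer the products? The transition state is early in both paths.

How wide is the gap when the two barriers are set directly side by side? The barrier in electronic energy above the separated molecules at ωB97M-V/def2-TZVP//B3LYP-D3(BJ)/def2-SVP in the gas phase of path 1 lies 1.2 kcal/mol below that of path 2. Path 1 is favoured over path 2, of the paths computed.

What of the products? The reaction energy in electronic energy between the separate, relaxed molecules of the two sides at ωB97M-V/def2-TZVP//B3LYP-D3(BJ)/def2-SVP in the gas phase on path 2, -93.5 kcal/mol, and that on path 1, -93.0 kcal/mol, are about the same.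

A sceptic still asks what the level used for the geometries makes of the two barriers. The barrier in electronic energy above the separated molecules at B3LYP-D3(BJ)/def2-SVP in the gas phase on path 2, 8.5 kcal/mol, is higher than that on path 1, 6.9 kcal/mol.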